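The step as drawn is `C/[N:8]=[CH:3]/[O:9][c:7]1ncc(-c2ccncc2)cn1>>C[N:8]([CH:3]=[O:9])[c:7]1ncc(-c2ccncc2)cn1`. N8 carries a methyl group and is joined by a double bond to C3. C3 bears one hydrogen and is joined to O9, and O9 links C3 to C7. C7 is a ring carbon with a ring nitrogen on either side, and that ring also bears a pyridyl group. In the product, N8 is bonded to the methyl group, to C3 and to C7, and C3 is a formyl carbon with O9 as its carbonyl oxygen.

Which bonds must change to get from one structure to the other? C7-O9 breaks and C7-N8 forms, so the ring passes from oxygen to nitrogen. C3-N8 drops to a single bond, and O9-C3 rises to a double bond. As drawn, from left to right, this step is a Chapman rearrangement.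

Three questions are open at this point. How high is the saddle point between the two minima? What does each level of theory give for that height? And what does each give for the product end of the path?

The saddle point and the minima on both sides were optimised at B3LYP-D3(BJ)/def2-SVP, and every other level here is a single point on those structures. What follows is electronic energy at B3LYP-D3(BJ)/def2-SVP in the gas phase, with each barrier counted from the reactant at its lowest located minimum, wherever nothing else is named. For the step as drawn, the calculation finds a 32.8 kcal/mol barrier at B3LYP-D3(BJ)/def2-SVP in the gas phase, in electronic energy, above the reactant at its lowest located minimum.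

What do the single points give for the barrier? The first keeps the basis set of the optimisation and comes to a 30.3 kcal/mol barrier at PBE0-D3(BJ)/def2-SVP//B3LYP-D3(BJ)/def2-SVP in the gas phase, in electronic energy, above the reactant at its lowest located minimum. Next stand two single points with one functional and two basis sets. The first of this pair yields a 33.3 kcal/mol barrier at ωB97X-D/6-311+G(d,p)//B3LYP-D3(BJ)/def2-SVP in the gas phase, in electronic energy, above the reactant at its lowest located minimum. The second yields a 33.8 kcal/mol barrier at ωB97X-D/def2-TZVP//B3LYP-D3(BJ)/def2-SVP in the gas phase, in electronic energy, above the reactant at its lowest located minimum. The last single point brings a 33.8 kcal/mol barrier at ωB97M-V/def2-TZVP//B3LYP-D3(BJ)/def2-SVP in the gas phase, in electronic energy, above the reactant at its lowest located minimum.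

What about the product end of the path, taken in the same order? The level of the optimisation comes to a -28.2 kcal/mol reaction energy at B3LYP-D3(BJ)/def2-SVP in the gas phase, in electronic energy, between the reactant and the product, each at its lowest located minimum. The single point that keeps its basis set brings a -29.5 kcal/mol reaction energy at PBE0-D3(BJ)/def2-SVP//B3LYP-D3(BJ)/def2-SVP in the gas phase, in electronic energy, between the reactant and the product, each at its lowest located minimum. The pair with the two basis sets gives a -27.1 kcal/mol reaction energy at ωB97X-D/6-311+G(d,p)//B3LYP-D3(BJ)/def2-SVP in the gas phase, in electronic energy, between the reactant and the product, each at its lowest located minimum, and then a -25.8 kcal/mol reaction energy at ωB97X-D/def2-TZVP//B3LYP-D3(BJ)/def2-SVP in the gas phase, in electronic energy, between the reactant and the product, each at its lowest located minimum. The last single point yields a -24.2 kcal/mol reaction energy at ωB97M-V/def2-TZVP//B3LYP-D3(BJ)/def2-SVP in the gas phase, in electronic energy, between the reactant and the product, each at its lowest located minimum.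

How far does the barrier at each single point stand from the barrier at the level of the optimisation? Beginning with the single point that keeps the basis set, set against B3LYP-D3(BJ)/def2-SVP, PBE0-D3(BJ)/def2-SVP//B3LYP-D3(BJ)/def2-SVP lowers the barrier, counted from the reactant at its lowest located minimum, by 2.5 kcal/mol; both barriers are in electronic energy in the gas phase. Turning to the first of the pair, set against B3LYP-D3(BJ)/def2-SVP, ωB97X-D/6-311+G(d,p)//B3LYP-D3(BJ)/def2-SVP moves the barrier, counted from the reactant at its lowest located minimum, by 0.5 kcal/mol: the two values count as about the same; both barriers are in electronic energy in the gas phase. For the second of the pair, set against B3LYP-D3(BJ)/def2-SVP, ωB97X-D/def2-TZVP//B3LYP-D3(BJ)/def2-SVP moves the barrier, counted from the reactant at its lowest located minimum, by 1.0 kcal/mol: the two values count as about the same; both barriers are in electronic energy in the gas phase.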